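An amino group and a methyl group sit on the reacting carbon of each molecule, as drawn in `C=[C:7](C)[NH2:1].C[C:2](N)=[CH2:9]>>C=[C:7](C)[CH2:9][C:2](C)(N)[NH2:1]`. C7 carries the amino nitrogen N1, a methyl group and a double bond to a methylene end. C2 carries a methyl group, an amino group of its own and a double bond to the methylene end C9. The C9-C7 bond forms, the C2-N1 bond forms, C7-N1 breaks, and C2-C9 drops to a single bond. C7, N1, C2 and C9 make up a ring of four atoms in the transition state.

The forecaster reasoned that a four-centre exchange of this kind would be costly. It thought that neither molecule would offer an obvious electrophile. The attack of C9 on C7 would then have to be paid for by expelling the amino group. The forecaster expected help from the nitrogen already on C2, which should stabilise cationic character there. The forecaster inferred its figure for the barrier from these costs.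

The motion through the saddle should be uneven. C9-C7 should begin forming first and force C7 toward tetrahedral geometry, and that should loosen C7-N1. N1 would reach toward C2 only once it was substantially detached, so C7-N1 should break before C2-N1 forms. The forecaster pictured a path of two stages through one saddle: carbon-carbon formation with nitrogen departure, then nitrogen capture. It argued that one strong bond breaking and one forming should put the transition state near the middle of the path.

The path comes next. What follows is electronic energy at B3LYP-D3(BJ)/def2-SVP in the gas phase wherever nothing else is named, with each barrier counted from the complex of the two partners. Throughout, the bond orders are of Wiberg's kind, in the IAO basis and the charges are IAO charges.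

Where does the transition state lie? The transition state lies at 56% of the stretch of the path in which the bonds change. For its place along the path, the blind forecast that the transition state would be central holds: judged by how far the bond changes have come, the transition state is central.

What do C9-C7, C2-N1 and C7-N1 look like at that point? 56% into the stretch of the path in which the bonds change, the electronic energy at B3LYP-D3(BJ)/def2-SVP in the gas phase stands at 66.6 kcal/mol above the complex of the two partners; C9-C7 is 1.62 Å long (bond order 0.86), C2-N1 is 1.97 Å long (0.46), C7-N1 is 1.58 Å long (0.79).

How high is the barrier? The calculation gives a barrier in electronic energy above the complex of the two partners at B3LYP-D3(BJ)/def2-SVP in the gas phase that comes to 66.6 kcal/mol. Beside it stands a barrier in electronic energy above the complex of the two partners at ωB97M-V/def2-TZVP//B3LYP-D3(BJ)/def2-SVP in the gas phase that comes to 67.0 kcal/mol. The blind forecast of 48.0 kcal/mol for the barrier in electronic energy above the complex of the two partners at B3LYP-D3(BJ)/def2-SVP in the gas phase lies 18.6 kcal/mol under the calculated value.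

Do the bonds change together or one after the other? Along the path C2-N1 lags behind C9-C7. Along the path C9-C7 changes before C7-N1. The blind forecast that the path would run in two stages does not hold: the path runs in one stage. On the sequence, the forecast that C7-N1 would change before C2-N1 along the path has the numbers leaning against it: they put C2-N1 ahead at the transition state, though not by enough on every measure for a firm call.

C7-N1 and C2-N1 are the next bonds to look at. 99% into the stretch of the path in which the bonds change, the electronic energy at B3LYP-D3(BJ)/def2-SVP in the gas phase stands at 17.3 kcal/mol above the complex of the two partners; C9-C7 is 1.53 Å long (bond order 1.00), C2-N1 is 1.51 Å long (0.94), C7-N1 is 2.15 Å long (0.10). At 99% of that stretch the path is not yet at its end: the energy there lies 23.8 kcal/mol above the minimum at the product end of the path. The step has a reaction energy of -6.5 kcal/mol in electronic energy between the minima at the two ends of the path at B3LYP-D3(BJ)/def2-SVP in the gas phase.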